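I start from the groups on and next to the reacting atoms, all of them plain in the drawing: `CC(=O)[N-:1][N+:6](C)=[CH2:8].CC(=O)[C:7]#[CH:2]>>CC(=O)[N:1]1[N:6](C)[CH2:8][C:7](C(C)=O)=[CH:2]1`. As drawn, from left to right, this step is a 1,3-dipolar cycloaddition of an azomethine imine to an alkyne.

On the left, `[CH2:8]=[N+:6](C)[N-:1]C(C)=O` has an acetyl group on N1, the nitrogen with the formal negative charge. Its neighbour N6 has the formal positive charge, a methyl group and a double bond to C8, a methylene end with two hydrogens. The partner `[CH:2]#[C:7]C(C)=O` is an alkyne: C7 has an acetyl group, and C2 at the other end has one hydrogen. On the right stands `CC(=O)[C:7]1=[CH:2][N:1](C(C)=O)[N:6](C)[CH2:8]1`, one neutral molecule with a five-membered ring. Its ring atoms are N1, N6, C8, C7 and C2. Two bonds form: C8-C7 and N1-C2. No bond breaks outright. C8-N6 drops to a single bond, and C7-C2, a triple bond on the left, is a double bond on the right. In the product, the acetyl-bearing C7 has its new bond to C8, and C2, with its one hydrogen, has its new bond to N1. Neither nitrogen has a formal charge on the right.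

Each reaction energy is taken between the separate, relaxed molecules of the two sides; the energies are electronic, in the gas phase; the geometries come from B3LYP-D3(BJ)/def2-SVP and stay the same at both levels. This step's reaction energy reads -73.4 kcal/mol at B3LYP-D3(BJ)/def2-SVP and -71.0 kcal/mol at ωB97M-V/def2-TZVP: the reaction energy shifts by +2.4 kcal/mol. In this class, with 137 steps counted, the same change of level shifts the reaction energy by +1.7 kcal/mol in the median, by +0.7 kcal/mol to +2.8 kcal/mol in eight of ten; this step is among those counted and lies inside that span. For a further step of this class, its reaction energy at B3LYP-D3(BJ)/def2-SVP plus 1.7 kcal/mol stands for the one at ωB97M-V/def2-TZVP, allowing 1.1 kcal/mol (how far that span reaches from its median); such a margin covers the move from one level to the other and says nothing of the error left at the second. Worked on this step, -73.4 kcal/mol plus 1.7 kcal/mol makes -71.7 kcal/mol; the value computed at ωB97M-V/def2-TZVP is -71.0 kcal/mol, a gap of 0.7 kcal/mol, inside the margin.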